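`C1CC1[C:6]([CH:7]=[CH2:9])=[CH2:5].O=C[C:2](F)=[CH2:1]`

The bonds to be made are C9-C1 and C5-C2, and we start by putting the reaction on the board as drawn: `C1CC1[C:6]([CH:7]=[CH2:9])=[CH2:5].O=C[C:2](F)=[CH2:1]>>O=C[C@:2]1(F)[CH2:5][C:6](C2CC2)=[CH:7][CH2:9][CH2:1]1`. What has to be broken is the second bond of each double bond that takes part. C9-C7, C6-C5 and C1-C2 each drop to a single bond, and C7-C6 rises to a double bond. As drawn, from left to right, this step is a Diels-Alder reaction.

Let us read the two partners atom by atom. On the left molecule, C5 and C9 are the methylene ends, and C6 carries the cyclopropyl group. On the right molecule, C1 is the methylene end, and C2 carries the fluorine and the formyl group. Walking round the product, we pass C1, C2, C5, C6, C7 and C9 and arrive back at C1, so a six-membered ring closes. The cyclopropyl group stays on C6, and the fluorine and the formyl group stay on C2.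

At the saddle point the reacting atoms form a ring of six atoms, and the shape is exo, with the formyl group s-cis to the C1-C2 double bond. That saddle point and the minima on both sides come from an optimisation at B3LYP-D3(BJ)/def2-SVP. Every other level on our board is a single point on those geometries.

So the questions are plain ones. How high is the barrier at the geometry's own level? How far does the number differ at each of the other levels, with the structures left untouched? And what does each level give for the whole reaction?

Here the level is B3LYP-D3(BJ)/def2-SVP in the gas phase, energies are told in electronic energy and a barrier is measured from the separated molecules, save where something else is named.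

We take the single points one at a time and begin with the shifts. For the first on our list, in electronic energy in the gas phase, the change from B3LYP-D3(BJ)/def2-SVP to B3LYP-D3(BJ)/def2-TZVP//B3LYP-D3(BJ)/def2-SVP raises the barrier, counted from the separated molecules, by 3.7 kcal/mol. The second brings a new name to the board: in electronic energy in the gas phase, the change from B3LYP-D3(BJ)/def2-SVP to M06-2X/6-31G(d)//B3LYP-D3(BJ)/def2-SVP raises the barrier, counted from the separated molecules, by 3.6 kcal/mol. Now the third single point, where in electronic energy in the gas phase, the change from B3LYP-D3(BJ)/def2-SVP to M06-2X/def2-TZVP//B3LYP-D3(BJ)/def2-SVP raises the barrier, counted from the separated molecules, by 6.6 kcal/mol. For the fourth, in electronic energy in the gas phase, the change from B3LYP-D3(BJ)/def2-SVP to PBE0-D3(BJ)/def2-SVP//B3LYP-D3(BJ)/def2-SVP lowers the barrier, counted from the separated molecules, by 1.4 kcal/mol.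

Now we write up the heights themselves, in the same order: Keeping the structures of the saddle point and of the minima on both sides as B3LYP-D3(BJ)/def2-SVP gave them, the barrier in electronic energy above the separated molecules in the gas phase is 9.1 kcal/mol at B3LYP-D3(BJ)/def2-SVP, 12.8 kcal/mol at B3LYP-D3(BJ)/def2-TZVP, 12.7 kcal/mol at M06-2X/6-31G(d), 15.7 kcal/mol at M06-2X/def2-TZVP and 7.7 kcal/mol at PBE0-D3(BJ)/def2-SVP.

That leaves the other end of the path, the product against the two starting molecules. We begin again with the geometry's own level, where the step has a reaction energy of -48.6 kcal/mol at B3LYP-D3(BJ)/def2-SVP in the gas phase, in electronic energy, between the separate, relaxed molecules of the two sides. The first single point on our list gives a reaction energy of -41.8 kcal/mol at B3LYP-D3(BJ)/def2-TZVP//B3LYP-D3(BJ)/def2-SVP in the gas phase, in electronic energy, between the separate, relaxed molecules of the two sides. On the second we write down a reaction energy of -54.0 kcal/mol at M06-2X/6-31G(d)//B3LYP-D3(BJ)/def2-SVP in the gas phase, in electronic energy, between the separate, relaxed molecules of the two sides. The third has a reaction energy of -48.5 kcal/mol at M06-2X/def2-TZVP//B3LYP-D3(BJ)/def2-SVP in the gas phase, in electronic energy, between the separate, relaxed molecules of the two sides. The fourth single point gives a reaction energy of -58.5 kcal/mol at PBE0-D3(BJ)/def2-SVP//B3LYP-D3(BJ)/def2-SVP in the gas phase, in electronic energy, between the separate, relaxed molecules of the two sides.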